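Consider the step as drawn: `CC(Cl)=[C:3]=[O:5].CO[C:6](C)=[C:8]=O>>CO[C@@:6]1(C)/[C:3](=C(/C)Cl)[O:5][C:8]1=O`. The step drawn here, read from left to right, is a [2+2] cycloaddition of two ketenes to a 4-alkylidene beta-lactone (the diketene type).

Two bonds have to be made, C6-C3 and C8-O5, and each of them links one ketene to the other. Of the two molecules on the left, `CC(Cl)=[C:3]=[O:5]` has C3 as its central ketene carbon and O5 as its ketene oxygen, and the carbon next to C3 carries a chlorine atom and a methyl group. In `CO[C:6](C)=[C:8]=O`, C8 is the central ketene carbon, and its neighbour C6 carries a methoxy group and a methyl group. The new C6-C3 bond joins the substituted end of the methoxy ketene to the central carbon of the chloro ketene. The new C8-O5 bond joins the central carbon of the methoxy ketene to the oxygen of the chloro ketene. No bond breaks outright: C6-C8 drops to a single bond, and C3-O5 drops to a single bond. On the right stands one molecule, `CO[C@@:6]1(C)/[C:3](=C(/C)Cl)[O:5][C:8]1=O`, which contains a four-membered ring. In that molecule, O5 is a ring oxygen between C3 and C8. The drawing gives C6 a defined configuration as a stereocentre, and it also fixes the geometry of the double bond that C3 forms outside the ring.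

The geometries, the harmonic frequencies and the energies all come from one level, B3LYP-D3(BJ)/def2-SVP in the gas phase; in this class two molecules become one; the two reaction energies told here are taken between the separate, relaxed molecules of the two sides, as the product side's energy less the reactant side's; free energies are for ideal gases at 298.15 K, each species at 1 atm. The electronic reaction energy of this step, -47.7 kcal/mol, becomes -30.0 kcal/mol in free energy: the correction amounts to +17.7 kcal/mol. +15.1 kcal/mol is the entropy term by itself: two freely moving molecules have become one, which trades translation and rotation for vibration; zero-point energy and thermal enthalpy make up the other +2.6 kcal/mol of the correction. Over 22,021 computed steps of every class in which two molecules become one (up to 28 non-hydrogen atoms), the corrections centre on a median of +18.1 kcal/mol, with four in five between +16.1 kcal/mol and +19.7 kcal/mol; for a step whose class is not counted, that gives: electronic reaction energy plus 18.1 kcal/mol, margin 2.0 kcal/mol. That count is mostly of cycloadditions, though, and a whole class of any kind can lie outside its margin, often at about 15 kcal/mol. Counting this class alone, 134 steps give a median correction of +17.4 kcal/mol, four in five between +16.9 kcal/mol and +18.1 kcal/mol; this step lies inside that range. Knowing the class sharpens the estimate: add 17.4 kcal/mol to the electronic reaction energy of a further step to reach the one in free energy, margin 0.7 kcal/mol, as far as that range reaches from the median; both margins are on the correction between the two kinds of energy, neither on the level's own error. Worked on this step, the rule by the count of molecules gives -29.6 kcal/mol; computed: -30.0 kcal/mol; 0.4 kcal/mol apart, inside the count's margin of 2.0 kcal/mol. The class's rule yields -47.7 kcal/mol plus 17.4 kcal/mol, that is -30.3 kcal/mol, and leaves 0.3 kcal/mol to the computed -30.0 kcal/mol: inside the class's margin of 0.7 kcal/mol; here the class's rule comes nearer.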